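`c1ccc([C:8]#[N+:1][S-:5])cc1.C/[CH:4]=[CH:6]\CC#N`

A phenyl group sits on C8, next to N1, which carries S5, and on the other partner a methyl group sits on C4 while a methylene group carrying a cyano group sits on C6: `c1ccc([C:8]#[N+:1][S-:5])cc1.C/[CH:4]=[CH:6]\CC#N>>C[C@@H:4]1[S:5][N:1]=[C:8](c2ccccc2)[C@@H:6]1CC#N`. N1 bears the formal positive charge and S5 the formal negative one.

As drawn, from left to right, this step is a 1,3-dipolar cycloaddition of a nitrile sulfide to an alkene.

Two new bonds must form, C8-C6 and S5-C4, and a ring of five atoms closes in the product. C6-C4 drops to a single bond, and the triple bond C8-N1 of the left side is drawn double in the product. The saddle point and the minima on both sides were optimised at B3LYP-D3(BJ)/def2-SVP, and every other level is a single point on those structures. How high does the saddle point lie at each level, and how far apart do the numbers stand? The levels are taken here by name, one functional after another, one basis set after another.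

Unless something else is named, barriers are counted from the separated molecules and given in electronic energy, in the gas phase, at B3LYP-D3(BJ)/def2-SVP. The optimised structures themselves carry a barrier that comes to 4.6 kcal/mol above the separated molecules, in electronic energy at B3LYP-D3(BJ)/def2-SVP in the gas phase. The first single point, on the basis set of the optimisation, gives a barrier that comes to 17.5 kcal/mol above the separated molecules, in electronic energy at B3LYP/def2-SVP//B3LYP-D3(BJ)/def2-SVP in the gas phase. The functional of the optimisation on another basis set shows a barrier that comes to 5.0 kcal/mol above the separated molecules, in electronic energy at B3LYP-D3(BJ)/6-31G(d)//B3LYP-D3(BJ)/def2-SVP in the gas phase. Another functional, on the basis set of the optimisation, yields a barrier that comes to 8.4 kcal/mol above the separated molecules, in electronic energy at ωB97X-D/def2-SVP//B3LYP-D3(BJ)/def2-SVP in the gas phase. That functional on a second basis set arrives at a barrier that comes to 10.3 kcal/mol above the separated molecules, in electronic energy at ωB97X-D/6-311+G(d,p)//B3LYP-D3(BJ)/def2-SVP in the gas phase. A third functional, with a basis set of its own, gives a barrier that comes to 9.1 kcal/mol above the separated molecules, in electronic energy at ωB97M-V/def2-TZVP//B3LYP-D3(BJ)/def2-SVP in the gas phase.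

Now the reaction energies, in the same sequence of levels. What separates the two sides once the ring has closed? The optimised minima themselves carry a reaction energy that comes to -44.0 kcal/mol between the separate, relaxed molecules of the two sides, in electronic energy at B3LYP-D3(BJ)/def2-SVP in the gas phase. The first single point gives a reaction energy that comes to -32.6 kcal/mol between the separate, relaxed molecules of the two sides, in electronic energy at B3LYP/def2-SVP//B3LYP-D3(BJ)/def2-SVP in the gas phase. The next one shows a reaction energy that comes to -44.7 kcal/mol between the separate, relaxed molecules of the two sides, in electronic energy at B3LYP-D3(BJ)/6-31G(d)//B3LYP-D3(BJ)/def2-SVP in the gas phase. The third yields a reaction energy that comes to -50.8 kcal/mol between the separate, relaxed molecules of the two sides, in electronic energy at ωB97X-D/def2-SVP//B3LYP-D3(BJ)/def2-SVP in the gas phase. The fourth arrives at a reaction energy that comes to -48.7 kcal/mol between the separate, relaxed molecules of the two sides, in electronic energy at ωB97X-D/6-311+G(d,p)//B3LYP-D3(BJ)/def2-SVP in the gas phase. The fifth gives a reaction energy that comes to -51.7 kcal/mol between the separate, relaxed molecules of the two sides, in electronic energy at ωB97M-V/def2-TZVP//B3LYP-D3(BJ)/def2-SVP in the gas phase.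

What separates each single point from the barrier of the optimisation? For the first of them, going from B3LYP-D3(BJ)/def2-SVP to B3LYP/def2-SVP//B3LYP-D3(BJ)/def2-SVP, in electronic energy in the gas phase, raises the barrier, counted from the separated molecules, by 12.9 kcal/mol. For the second, going from B3LYP-D3(BJ)/def2-SVP to B3LYP-D3(BJ)/6-31G(d)//B3LYP-D3(BJ)/def2-SVP, in electronic energy in the gas phase, moves the barrier, counted from the separated molecules, by 0.4 kcal/mol: the two values count as about the same. In the third case, going from B3LYP-D3(BJ)/def2-SVP to ωB97X-D/def2-SVP//B3LYP-D3(BJ)/def2-SVP, in electronic energy in the gas phase, raises the barrier, counted from the separated molecules, by 3.8 kcal/mol. In the fourth, going from B3LYP-D3(BJ)/def2-SVP to ωB97X-D/6-311+G(d,p)//B3LYP-D3(BJ)/def2-SVP, in electronic energy in the gas phase, raises the barrier, counted from the separated molecules, by 5.7 kcal/mol. For the fifth, going from B3LYP-D3(BJ)/def2-SVP to ωB97M-V/def2-TZVP//B3LYP-D3(BJ)/def2-SVP, in electronic energy in the gas phase, raises the barrier, counted from the separated molecules, by 4.5 kcal/mol.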